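For the step `C[C:7](C)=[N+:8]=[N-:2].Fc1cc(F)cc(C[C:5]#[CH:4])c1>>C[C:7]1(C)[N:8]=[N:2][C:5](Cc2cc(F)cc(F)c2)=[CH:4]1`, how high is the barrier, how long are the forming bonds C7-C4 and N2-C5 at the transition state, and how far along the path does that transition state stand?

The forecaster judged the carbon end of the diazo compound to be its nucleophilic terminus. It reasoned that the two methyl groups on C7 would raise the electron density there further. The forecaster expected the main interaction to run from the occupied orbital of the dipole on C7 to the empty orbital of the alkyne. That empty orbital should have its larger coefficient on the terminal carbon C4. The forecaster concluded that C7-C4 should be the more developed bond at the transition state and that N2-C5 should trail it. The forecaster assumed that the difluorobenzyl group would have only a mild inductive effect on C5. It reasoned that both new bonds would still be long at the transition state, so it expected an early transition state. It assumed that the pre-reactive complex would already absorb the main entropy loss. It guessed a barrier from that starting point, and it guessed a length for each forming bond.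

As drawn, from left to right, this step is a 1,3-dipolar cycloaddition of a diazo compound to an alkyne.

Partner A is `C[C:7](C)=[N+:8]=[N-:2]`, which bears N2, C7 and N8, and partner B is `[CH:4]#[C:5]Cc1cc(F)cc(F)c1`, which bears C4 and C5. The drawn structures fix the bookkeeping. C7 bears two methyl groups, C4 bears a hydrogen, and C5 bears the methylene group that links it to the difluorophenyl ring. Two bonds form, C7-C4 and N2-C5. C7-N8 drops to a single bond, and the triple bond C4-C5 stands as a double bond in the product. The drawn product is a ring of five atoms: C7, N8, N2, C5 and C4.

What does the saddle point look like? The path has a single stage, and the saddle point has a single imaginary frequency of 448i cm-1. Of the stretching of the two forming bonds in the imaginary mode, C7-C4 makes up 60%, and of the stretching of the two forming bonds in the imaginary mode, N2-C5 makes up 40%.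

The optimised structure has C7-C4 at 2.24 Å at the transition state. The forecast of 2.25 Å for C7-C4 was 0.01 Å too long, which counts as a hit. The second forming bond comes out with N2-C5 at 2.37 Å. The forecast of 2.60 Å for N2-C5 was 0.23 Å too long. For scale, the finished ring has C7-C4 at 1.50 Å at the product end of the path and N2-C5 at 1.44 Å.

How far have the bonds come at that point? The charges are IAO charges and the bond orders are of Wiberg's kind, in the IAO basis, at B3LYP-D3(BJ)/def2-SVP. The two new contacts carry a C7-C4 bond order of 0.29 at the transition state and an N2-C5 bond order of 0.22. The bonds of the starting molecules stand at a C7-N8 bond order of 1.29, a C4-C5 bond order of 2.58 and an N8-N2 bond order of 2.27. C7-C4 has made 29% of its change in bond order, and N2-C5 has made 21% of its change in bond order. On average the two forming bonds stand at 25% of their change in bond order. The blind forecast that the transition state would be early holds: the transition state is early.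

What remains is the energy of the step. Unless the sentence names something else, read every energy as free energy (harmonic, 1 atm) at ωB97M-V/def2-TZVP on geometries from B3LYP-D3(BJ)/def2-SVP in the gas phase and every barrier as measured from the complex of the two partners. Between the two ends of the path the calculation places a reaction energy that comes to -47.3 kcal/mol in free energy (harmonic, 1 atm) between the minima at the two ends of the path at ωB97M-V/def2-TZVP//B3LYP-D3(BJ)/def2-SVP in the gas phase. The cost of reaching the saddle point can be split by partner: the 15.2 kcal/mol of electronic energy to distort partner A, the 8.3 kcal/mol of electronic energy to distort partner B and the electronic interaction energy of -14.8 kcal/mol between them add up to the barrier of 8.7 kcal/mol in electronic energy above the separated molecules at B3LYP-D3(BJ)/def2-SVP in the gas phase. The step itself faces a barrier that comes to 20.1 kcal/mol in free energy (harmonic, 1 atm) above the complex of the two partners at ωB97M-V/def2-TZVP//B3LYP-D3(BJ)/def2-SVP in the gas phase. The blind forecast of 18.0 kcal/mol for the barrier in free energy (harmonic, 1 atm) above the complex of the two partners at ωB97M-V/def2-TZVP//B3LYP-D3(BJ)/def2-SVP in the gas phase was 2.1 kcal/mol too low.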